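In `CC(=O)/[CH:9]=[S+:1]/[O-:2].COC(=O)C[C:6]#[CH:3]>>COC(=O)C[C:6]1=[CH:3][C@@H:9](C(C)=O)[S:1][O:2]1`, the bonds to be made are C9-C3 and O2-C6. C9-S1, a double bond as drawn, drops to a single bond, and C3-C6, a triple bond as drawn, is a double bond in the product. No bond is drawn as breaking.

As drawn, from left to right, this step is a 1,3-dipolar cycloaddition of a sulfine (a thiocarbonyl oxide) to an alkyne. This sulfine has two forms, and this step starts from the one with the larger group on carbon across from the oxygen; its barrier and reaction energy count from that form alone.

Which atoms meet? On one side stands C9, which carries the acetyl group and one hydrogen and is joined to S1; S1 carries the formal plus charge and O2 the formal minus charge. On the other side stands the alkyne, with its hydrogen on C3 and the methylene group of the ester chain on C6. C9 is joined to C3 in the product, and O2 to C6. The product's ring runs through C6, C3, C9, S1 and O2 and holds five atoms, with no formal charge left on S1 or O2.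

Where does the geometry come from? The saddle point and the minima on both sides were optimised at B3LYP-D3(BJ)/def2-SVP in the gas phase, and every other level here is a single point on those structures. At the saddle point the reacting atoms form a ring of five atoms, and the carbonyl group on C9 is s-trans.

How high is the barrier at each level, and how far apart do the levels put it? Unless something else is named, an energy here is an electronic energy at B3LYP-D3(BJ)/def2-SVP in the gas phase and a barrier is counted from the separated molecules.

Take the shifts, one level at a time. The first step keeps the basis set of the geometry's own level: in electronic energy in the gas phase, the change from B3LYP-D3(BJ)/def2-SVP to B3LYP/def2-SVP//B3LYP-D3(BJ)/def2-SVP raises the barrier, counted from the separated molecules, by 8.0 kcal/mol. The next level differs from the geometry's own in its basis set alone: in electronic energy in the gas phase, the change from B3LYP-D3(BJ)/def2-SVP to B3LYP-D3(BJ)/def2-TZVP//B3LYP-D3(BJ)/def2-SVP raises the barrier, counted from the separated molecules, by 6.6 kcal/mol. One other functional comes in on that basis set: in electronic energy in the gas phase, the change from B3LYP-D3(BJ)/def2-SVP to ωB97M-V/def2-TZVP//B3LYP-D3(BJ)/def2-SVP raises the barrier, counted from the separated molecules, by 9.7 kcal/mol. A further functional on that basis set closes the series: in electronic energy in the gas phase, the change from B3LYP-D3(BJ)/def2-SVP to ωB97X-D/def2-TZVP//B3LYP-D3(BJ)/def2-SVP raises the barrier, counted from the separated molecules, by 12.4 kcal/mol.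

What are the barriers themselves, in that order? The starting number in the calculation is an 8.7 kcal/mol barrier in electronic energy above the separated molecules at B3LYP-D3(BJ)/def2-SVP in the gas phase. Next stands a 16.7 kcal/mol barrier in electronic energy above the separated molecules at B3LYP/def2-SVP//B3LYP-D3(BJ)/def2-SVP in the gas phase. The change of basis set brings a 15.3 kcal/mol barrier in electronic energy above the separated molecules at B3LYP-D3(BJ)/def2-TZVP//B3LYP-D3(BJ)/def2-SVP in the gas phase. The third single point yields an 18.4 kcal/mol barrier in electronic energy above the separated molecules at ωB97M-V/def2-TZVP//B3LYP-D3(BJ)/def2-SVP in the gas phase. The series closes with a 21.1 kcal/mol barrier in electronic energy above the separated molecules at ωB97X-D/def2-TZVP//B3LYP-D3(BJ)/def2-SVP in the gas phase.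

And the two ends of the path, the separate molecules and the ring? The calculation opens here with a reaction energy of -68.3 kcal/mol in electronic energy between the separate, relaxed molecules of the two sides at B3LYP-D3(BJ)/def2-SVP in the gas phase. Next stands a reaction energy of -60.3 kcal/mol in electronic energy between the separate, relaxed molecules of the two sides at B3LYP/def2-SVP//B3LYP-D3(BJ)/def2-SVP in the gas phase. The change of basis set brings a reaction energy of -50.1 kcal/mol in electronic energy between the separate, relaxed molecules of the two sides at B3LYP-D3(BJ)/def2-TZVP//B3LYP-D3(BJ)/def2-SVP in the gas phase. The third single point yields a reaction energy of -57.1 kcal/mol in electronic energy between the separate, relaxed molecules of the two sides at ωB97M-V/def2-TZVP//B3LYP-D3(BJ)/def2-SVP in the gas phase. The series closes with a reaction energy of -54.8 kcal/mol in electronic energy between the separate, relaxed molecules of the two sides at ωB97X-D/def2-TZVP//B3LYP-D3(BJ)/def2-SVP in the gas phase.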